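The case is best approached through the atoms as drawn: `C[C:6]#[N+:1][CH-:3]/[CH:5]=[C:7](/Cc1ccccc1)[CH3:9]>>C/[CH:6]=[N:1]/[CH:3]=[CH:5]\[C:7](Cc1ccccc1)=[CH2:9]`. On the left, the nitrile carbon C6 carries a methyl group and is bonded to N1, which bears the formal positive charge. C3 bears the formal negative charge and is bonded to C5, and C5 is double-bonded to C7. C7 carries a benzyl group and the methyl carbon C9, which holds H9. On the right, the former H9 is bonded to C6, which still carries its methyl group, and C9 has become a methylene end. The chain now runs from C6 through N1, C3, C5 and C7 to C9.

The drawing therefore demands two changes at hydrogen: H9-C9 breaks and H9-C6 forms. Along the chain, C9-C7 rises to a double bond, C7-C5 drops to a single bond, C5-C3 rises to a double bond, and N1-C6 drops from a triple to a double bond. As drawn, from left to right, this step is a [1,6] shift of hydrogen from a methyl group, cis to the dipole on the far carbon of the vinyl group, to the nitrile carbon of a C-vinyl nitrile ylide, giving a 2-azatriene.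

The saddle point and the minima on both sides were optimised at B3LYP-D3(BJ)/def2-SVP, and every other level discussed here is a single point on those structures. The discussion concerns these levels and this one saddle point alone. How high is the barrier to carrying H9 across to C6? What is the reaction energy? And how far do these numbers differ from level to level?

Energies are given in electronic energy at B3LYP-D3(BJ)/def2-SVP in the gas phase and a barrier is counted from the reactant at its lowest located minimum, unless something else is named. For the transfer of H9, the calculation arrives at a 12.1 kcal/mol barrier in electronic energy above the reactant at its lowest located minimum at B3LYP-D3(BJ)/def2-SVP in the gas phase. The whole step from `CC#[N+][CH-]/C=C(\C)Cc1ccccc1` to `C=C(/C=C\N=C\C)Cc1ccccc1` comes with a -22.6 kcal/mol reaction energy in electronic energy between the reactant and the product, each at its lowest located minimum at B3LYP-D3(BJ)/def2-SVP in the gas phase.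

Two single-point levels remain, and the smaller name in the series comes next. Here the saddle point stands at an 11.9 kcal/mol barrier in electronic energy above the reactant at its lowest located minimum at B3LYP-D3(BJ)/6-31G(d)//B3LYP-D3(BJ)/def2-SVP in the gas phase. For the whole step, the corresponding figure is a -24.1 kcal/mol reaction energy in electronic energy between the reactant and the product, each at its lowest located minimum at B3LYP-D3(BJ)/6-31G(d)//B3LYP-D3(BJ)/def2-SVP in the gas phase. Set against the level of the geometries, with B3LYP-D3(BJ)/def2-SVP as the reference, B3LYP-D3(BJ)/6-31G(d)//B3LYP-D3(BJ)/def2-SVP moves the barrier, counted from the reactant at its lowest located minimum, by no more than 0.2 kcal/mol, in electronic energy in the gas phase: the two values count as about the same.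

The triple-zeta basis set is the last to consider. With it, the computed saddle point stands at a 13.6 kcal/mol barrier in electronic energy above the reactant at its lowest located minimum at B3LYP-D3(BJ)/def2-TZVP//B3LYP-D3(BJ)/def2-SVP in the gas phase. The whole step then comes with a -23.0 kcal/mol reaction energy in electronic energy between the reactant and the product, each at its lowest located minimum at B3LYP-D3(BJ)/def2-TZVP//B3LYP-D3(BJ)/def2-SVP in the gas phase. Set against the same reference, with B3LYP-D3(BJ)/def2-SVP as the reference, B3LYP-D3(BJ)/def2-TZVP//B3LYP-D3(BJ)/def2-SVP gives a barrier, counted from the reactant at its lowest located minimum, that is 1.5 kcal/mol higher, in electronic energy in the gas phase.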